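`C[C:6]1=[C:2](Cl)[C@@H:4]2CC[C@H:1]1[C:3]2=[O:9]`

Notes on what "the barrier" means, worked through on one bridged ketone. Start from the drawing. The carbonyl carbon C3 carries O9 and is bonded to the two bridgehead carbons, C1 and C4. Next to C4 sits C2, which bears the chlorine; next to C1 sits C6, which bears the methyl group. C2 and C6 share the ring double bond, and two methylene groups link C1 and C4 as well. The step as drawn: `C[C:6]1=[C:2](Cl)[C@@H:4]2CC[C@H:1]1[C:3]2=[O:9]>>C[C:6]1=[CH:1]CC[CH:4]=[C:2]1Cl.[C-:3]#[O+:9]`.

Reading across, C4-C3 breaks and C1-C3 breaks, so C3 leaves with O9 as carbon monoxide. C4-C2 rises to a double bond, C6-C1 rises to a double bond, C3-O9 rises to a triple bond, and C2-C6 drops to a single bond. The six-membered ring that remains carries the chlorine on C2 and the methyl group on C6.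

The step drawn here, read from left to right, is a cheletropic loss of carbon monoxide from a cyclic ketone to a diene.

What is open? How high is the barrier of this step? From which starting point is it counted, and does that choice change the figure? How far does the figure move when the method changes and the structures stay as they are? And where does the step end, energetically?

First the convention: unless something else is named, an energy here is an electronic energy at ωB97M-V/def2-TZVP on geometries from B3LYP-D3(BJ)/def2-SVP in the gas phase, and a barrier is counted from the reactant at its lowest located minimum. The saddle point of this step comes out with a barrier of 38.5 kcal/mol in electronic energy above the reactant at its lowest located minimum at ωB97M-V/def2-TZVP//B3LYP-D3(BJ)/def2-SVP in the gas phase.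

Now the starting point. The left side of the step is one molecule, and the count above starts from that molecule. The minimum at the reactant end of the path is a starting point of its own, and from it the path has a barrier of 38.5 kcal/mol in electronic energy above the minimum at the reactant end of the path at ωB97M-V/def2-TZVP//B3LYP-D3(BJ)/def2-SVP in the gas phase.

Next, the method, with the same geometries throughout. Keeping the structures of the saddle point and of the minima on both sides as B3LYP-D3(BJ)/def2-SVP gave them, the barrier in electronic energy above the reactant at its lowest located minimum in the gas phase is 35.3 kcal/mol at B3LYP-D3(BJ)/def2-SVP, 33.9 kcal/mol at B3LYP-D3(BJ)/6-31G(d), 36.8 kcal/mol at M06-2X/6-31G(d), 40.9 kcal/mol at ωB97X-D/6-311+G(d,p) and 38.5 kcal/mol at ωB97M-V/def2-TZVP. Taking the geometry's own level as the reference, in electronic energy in the gas phase, the change from B3LYP-D3(BJ)/def2-SVP to B3LYP-D3(BJ)/6-31G(d)//B3LYP-D3(BJ)/def2-SVP lowers the barrier, counted from the reactant at its lowest located minimum, by 1.4 kcal/mol. Against that same reference, in electronic energy in the gas phase, the change from B3LYP-D3(BJ)/def2-SVP to M06-2X/6-31G(d)//B3LYP-D3(BJ)/def2-SVP raises the barrier, counted from the reactant at its lowest located minimum, by 1.5 kcal/mol. The third comparison on this reference: in electronic energy in the gas phase, the change from B3LYP-D3(BJ)/def2-SVP to ωB97X-D/6-311+G(d,p)//B3LYP-D3(BJ)/def2-SVP raises the barrier, counted from the reactant at its lowest located minimum, by 5.6 kcal/mol.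

Last, where the step leads, to the six-membered ring and carbon monoxide. The path has a reaction energy of 8.1 kcal/mol in electronic energy between the minima at the two ends of the path at B3LYP-D3(BJ)/def2-SVP in the gas phase. It also has a reaction energy of 6.1 kcal/mol in electronic energy between the minima at the two ends of the path at ωB97M-V/def2-TZVP//B3LYP-D3(BJ)/def2-SVP in the gas phase.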